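`C[N:8]1[C:4](=[O:7])[C:9](=[O:6])[CH:5]=[C:10]1c1ccc(Cl)cc1`

Which quantity moves along with the barrier when the one change in a ring that loses carbon monoxide is the group on C10? A sceptic will take no number until it is clear what has to be known, and that begins with the reaction itself. The 4-chlorophenyl member can stand as the specimen: `C[N:8]1[C:4](=[O:7])[C:9](=[O:6])[CH:5]=[C:10]1c1ccc(Cl)cc1>>C/[N:8]=[C:10](\c1ccc(Cl)cc1)[CH:5]=[C:9]=[O:6].[C-:4]#[O+:7]`. Its reactant, `C[N:8]1[C:4](=[O:7])[C:9](=[O:6])[CH:5]=[C:10]1c1ccc(Cl)cc1`, is a five-membered ring of N8, C4, C9, C5 and C10. N8 bears a methyl group, C4 and C9 each bear a carbonyl oxygen, and C5 and C10 are joined by a double bond. All five members share this frame and this change. N8-C4 breaks and C4-C9 breaks. C4 leaves with O7 as carbon monoxide, C4-O7 rises to a triple bond, and the ring opens to a chain. In that chain N8-C10 rises to a double bond, C9-C5 rises to a double bond, and C5-C10 drops to a single bond.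

What, then, differs? Only the group on C10, a ring atom bonded to N8 and to C5. N8 is the atom that gives up C4. Two members carry a benzene ring on C10, with a chlorine atom or a nitro group at the ring position opposite the point of attachment; the second of these is `C[N:8]1[C:4](=[O:7])[C:9](=O)[CH:5]=[C:10]1c1ccc([N+](=O)[O-])cc1`. Three members carry a single saturated carbon on C10, and that carbon bears three fluorines in `CN1C(=O)C(=O)C=C1C(F)(F)F`, three hydrogens in `CC1=CC(=O)C(=O)N1C` and three methyl groups in `CN1C(=O)C(=O)C=C1C(C)(C)C`.

How high is each climb, and does this grouping sort the heights? Any height has to be tied to a convention: energies are given in electronic energy at ωB97M-V/def2-TZVP//B3LYP-D3(BJ)/def2-SVP in the gas phase, unless something else is named, and a barrier is counted from the reactant at its lowest located minimum. In the benzene-ring pair, the barrier in electronic energy above the reactant at its lowest located minimum at ωB97M-V/def2-TZVP//B3LYP-D3(BJ)/def2-SVP in the gas phase for the 4-chlorophenyl member, 43.2 kcal/mol, and that for the 4-nitrophenyl member, 42.6 kcal/mol, are about the same. Among the saturated groups, the barrier in electronic energy above the reactant at its lowest located minimum at ωB97M-V/def2-TZVP//B3LYP-D3(BJ)/def2-SVP in the gas phase for the methyl member, 43.9 kcal/mol, is lower than that for the tert-butyl member, 46.4 kcal/mol. The remaining member has a 42.3 kcal/mol barrier in electronic energy above the reactant at its lowest located minimum at ωB97M-V/def2-TZVP//B3LYP-D3(BJ)/def2-SVP in the gas phase for the trifluoromethyl member. Across the series the values span a range of 4.1 kcal/mol between the lowest and the highest value of the barrier in electronic energy above the reactant at its lowest located minimum at ωB97M-V/def2-TZVP//B3LYP-D3(BJ)/def2-SVP in the gas phase in the series.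

One quantity at a time, then, beginning with the cost of the whole change from ring to chain plus carbon monoxide. The members line up in rising order of the reaction energy in electronic energy between the separate, relaxed molecules of the two sides at ωB97M-V/def2-TZVP//B3LYP-D3(BJ)/def2-SVP in the gas phase: the trifluoromethyl member, 28.5 kcal/mol; the 4-nitrophenyl member, 29.8 kcal/mol, and the 4-chlorophenyl member, 30.6 kcal/mol, about the same; the methyl member, 32.2 kcal/mol; the tert-butyl member, 35.2 kcal/mol. Does the reaction energy go along with the barrier here?

Among the five members, in every pair that differs in both, the lower barrier in electronic energy above the reactant at its lowest located minimum at ωB97M-V/def2-TZVP//B3LYP-D3(BJ)/def2-SVP in the gas phase goes with the lower reaction energy between the separate, relaxed molecules of the two sides.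

Now to the two breaking bonds, N8-C4 and C4-C9. For these, by bond order is meant the Wiberg bond order in the IAO basis, by charge the IAO charge, at B3LYP-D3(BJ)/def2-SVP. Where on the path does the saddle point stand? The transition state is late in all five members. How much of the change in bond order has been used up in each member? On average the two breaking bonds stand at 73% of their change in bond order at the transition state of the 4-chlorophenyl member, while on average the two breaking bonds stand at 72% of their change in bond order at the transition state of the 4-nitrophenyl member. On average the two breaking bonds stand at 76% of their change in bond order at the transition state of the tert-butyl member, on average the two breaking bonds stand at 75% of their change in bond order at the transition state of the methyl member, and on average the two breaking bonds stand at 71% of their change in bond order at the transition state of the trifluoromethyl member.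

How evenly do the bonds change? The benzene-ring pair has a synchronicity of 0.99 at the transition state of the 4-chlorophenyl member and a synchronicity of 0.99 at the transition state of the 4-nitrophenyl member. The saturated groups come with a synchronicity of 0.96 at the transition state of the tert-butyl member, a synchronicity of 0.98 at the transition state of the methyl member and a synchronicity of 0.98 at the transition state of the trifluoromethyl member.

What of C4 itself, the atom on its way out? The benzene-ring pair has C4 with a charge of 0.17 e at the transition state of the 4-chlorophenyl member and C4 with a charge of 0.18 e at the transition state of the 4-nitrophenyl member. The saturated groups have C4 with a charge of 0.15 e at the transition state of the tert-butyl member, C4 with a charge of 0.16 e at the transition state of the methyl member and C4 with a charge of 0.19 e at the transition state of the trifluoromethyl member.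

One direct measure of the departure remains to be checked, the distance between the two carbons that part. The benzene-ring pair has C4-C9 at 2.29 Å at the transition state of the 4-chlorophenyl member and C4-C9 at 2.27 Å at the transition state of the 4-nitrophenyl member. The saturated groups have C4-C9 at 2.37 Å at the transition state of the tert-butyl member, C4-C9 at 2.35 Å at the transition state of the methyl member and C4-C9 at 2.24 Å at the transition state of the trifluoromethyl member. And the C4-C9 distance at the transition state: does it go along with the barrier?

Among the five members, in every pair that differs in both, the lower barrier in electronic energy above the reactant at its lowest located minimum at ωB97M-V/def2-TZVP//B3LYP-D3(BJ)/def2-SVP in the gas phase goes with the shorter C4-C9 distance at the transition state; in one further pair the barrier differs though that distance does not.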